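`[CH:6]#[CH:4].COC(=O)C[S:9][OH:5]>>COC(=O)C[S@:9]([CH:4]=[CH2:6])=[O:5]`

`[CH:6]#[CH:4].c1cncc([S:9][OH:5])c1>>c1cncc([S@:9]([CH:4]=[CH2:6])=[O:5])c1`

The two reactions drawn here belong to one class: read from left to right, each is a syn addition of a sulfenic acid to an alkyne over five centres, giving the vinyl sulfoxide.

Same in both the (methoxycarbonyl)methyl member and the 3-pyridyl member: acetylene, with C4 and C6 as its two carbons, meets a sulfenic acid whose hydroxyl group, O5 carrying H5, sits on S9. Two bonds form, C6-H5 and C4-S9, and one breaks, O5-H5. C6-C4 is a triple bond on the left and a double bond on the right. The sulfur-oxygen bond is drawn single in the acid and double in the sulfoxide, and O5 stays on S9 throughout. Note the one change: the group on S9. That sulfur gains a bond, and the varied group sits directly on it. In the (methoxycarbonyl)methyl member the group is a methylene carbon carrying a methyl ester, with the carbonyl carbon bonded to that methylene. In the 3-pyridyl member S9 is bonded straight to a ring carbon, with one carbon between it and the ring nitrogen. The pyridine is a six-membered ring with one nitrogen. Products: vinyl sulfoxides, where S9 carries a vinyl group through C4, C6 is the terminal carbon with the former H5 on it, and O5 is the sulfoxide oxygen.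

Both kinds of energy rest on the geometries computed at B3LYP-D3(BJ)/def2-SVP, and the harmonic frequencies are computed there too; gaps of 1.0 kcal/mol or less are left uncalled; the level and the medium stay the same throughout: B3LYP-D3(BJ)/def2-SVP, in the gas phase; either member's barrier starts from the separated molecules; the free energies are for 298.15 K, each molecule taken as an ideal gas at 1 atm; at the saddle point the two molecules move as one: of two molecules' translation and rotation only one molecule's is left, and the free energy counts that loss where the electronic energy does not.

The (methoxycarbonyl)methyl member's barrier stands at 10.2 kcal/mol and the 3-pyridyl member's at 8.1 kcal/mol in electronic energy; between the two lies a gap of 2.1 kcal/mol, the 3-pyridyl member being the lower.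

In free energy, the (methoxycarbonyl)methyl member has a barrier of 19.3 kcal/mol and the 3-pyridyl member one of 16.8 kcal/mol: the two lie 2.5 kcal/mol apart, and the 3-pyridyl member has the lower barrier.

The (methoxycarbonyl)methyl member's barrier moves by +9.1 kcal/mol from electronic energy to free energy, the 3-pyridyl member's by +8.7 kcal/mol; the gap between the two, counted as the 3-pyridyl member's barrier less the (methoxycarbonyl)methyl member's, changes from -2.1 kcal/mol to -2.5 kcal/mol, by 0.4 kcal/mol.

With 274 pairs of 197 reactions of this class counted, 10.3 kcal/mol is the median size of a barrier's move and 0.3 kcal/mol that of a gap's; eight of ten gaps move by 0.7 kcal/mol or less; among the 119 pairs with a called gap in electronic energy the order is the same in free energy for 101, the other way round for none and too close to call for 18; this pair is among those counted.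

Turning to a further pair of the class, the gap in free energy is estimated as the gap in electronic energy, plus or minus 0.7 kcal/mol in eight cases of ten; the barriers themselves move at least twice as far: 10.3 kcal/mol in the median against 0.3 kcal/mol; the 0.7 kcal/mol comes from the spread of the gaps' moves and says nothing of the error of the harmonic treatment.

For this pair the gap's move is 0.4 kcal/mol: within the 0.7 kcal/mol that covers eight cases of ten; the order of the two holds, with the 3-pyridyl member the lower in electronic energy as in free energy.

How often such an estimate holds was counted on some computed cases of the class; for further cases it may hold less often.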